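Which bonds change in the step `C(N(c1[c:9]c(ccn1)Br)C(=O)c1ccccc1C)[CH:1]=[CH2:8]>>c1(Br)[c:9]2c(ncc1)N(C[CH:1][CH2:8]2)C(c1ccccc1C)=O`, what does its transition state look like, and how high is its barrier?

C8-C9 forms, and C8-C1 turns into a single bond from the double bond drawn in the reactant. Nothing breaks outright: C1 and C8 remain bonded in the product. The step is an attack of an aryl radical on an allyl group that closes a six-membered ring.

In the reactant, C9 is the radical carbon of a pyridine ring. One neighbour of C9 bears the bromine atom, and the other bears the amide nitrogen. That nitrogen holds the allyl group, through a methylene carbon joined to C1, and also the carbonyl of a benzoyl group with an ortho methyl group. C8 is the terminal methylene carbon of the allyl group. In the product, C1 carries the unpaired electron, and the new ring holds C1, C8, C9, the neighbouring pyridine carbon, the amide nitrogen and the methylene carbon.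

How far apart are C8 and C9 at the transition state, and what length does C8-C1 have there? The reactant has C8-C1 at 1.32 Å in the path's first minimum. The optimised transition state has C8-C9 measuring 2.36 Å at the saddle, beside C8-C1 at 1.34 Å at the transition state. The product has C8-C9 measuring 1.51 Å at the path's end, beside C8-C1 measuring 1.49 Å at the path's end.

How high does the barrier lie? For the energies, counting starts at the reactant-side minimum, with gas-phase free energy (low modes after Grimme, 298 K, 1 atm). OrbMol v2 (a neural network potential) provided coordinates and energies. The calculation shows a barrier of 3.4 kcal/mol. A single initial conformer stands behind the barrier.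

Where does the step come out? It has a reaction energy that comes to -39.9 kcal/mol from the first minimum to the last. The potential was fitted to ωB97M-V/def2-TZVPD.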